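`Fc1cc(F)cc([C:4]2([C:8](=[O:9])[N-:7][Br:3])CCC2)c1`

The case for discussion turns on three neighbouring atoms, and the drawing already says much about them. The substrate holds two rings: a four-membered carbocycle and a benzene ring with two fluorine atoms meta to each other. C4 is a quaternary carbon of the saturated ring; it is bonded to the fluorinated aryl group and to the carbonyl carbon C8. C8 is doubly bonded to O9 and singly bonded to N7. N7 bears the formal negative charge and carries Br3, so the substrate is an anion with a halogen on nitrogen.

The step as drawn is `Fc1cc(F)cc([C:4]2([C:8](=[O:9])[N-:7][Br:3])CCC2)c1>>Fc1cc(F)cc([C:4]2([N:7]=[C:8]=[O:9])CCC2)c1.[Br-:3]`. The step drawn here, read from left to right, is a Hofmann rearrangement of an N-haloamide anion to an isocyanate and a halide ion. Comparing the two sides, C4-N7 forms, C4-C8 breaks and N7-Br3 breaks, with Br3 departing as the free anion. C8-N7 rises to a double bond, so that C8 stands between N7 and O9 in the new isocyanate group. The aryl group and the saturated ring stay on C4, which exchanges C8 for N7 as its neighbour. The structures alone leave open where the energy maximum lies, how high it stands and how the three changes are spaced along the path.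

For the energies from here on, here the level is B3LYP-D3(BJ)/ma-def2-SVP (with p functions on hydrogen) in a conductor-like polarizable continuum model of water, energies are told in electronic energy and a barrier is measured from the minimum at the reactant end of the path, save where something else is named; the geometries were optimised in that medium too. For the bonds, bond orders are Wiberg bond orders in the IAO basis and charges are IAO charges.

Along the path the atoms to look at are C4, N7 and Br3, and in the calculation the point at 24% of the stretch of the path in which the bonds change has an electronic energy at B3LYP-D3(BJ)/ma-def2-SVP (with p functions on hydrogen) in a conductor-like polarizable continuum model of water of 12.2 kcal/mol above the minimum at the reactant end of the path, with 2.28 Å for C4-N7 (bond order 0.11), 1.70 Å for C4-C8 (0.67), 2.39 Å for N7-Br3 (0.58). Where does the transition state lie? The transition state comes at 34% of the stretch of the path in which the bonds change. How far have the three bonds come at that point? Early or late is judged here by the bond orders: on average the three forming and breaking bonds have come 43% of their way at the transition state (early under 40%, late over 60%), which makes it central; the place on the way, in per cent of the stretch, is a second measure. Which of them stands furthest along there? At the transition state, N7-Br3 is further along than C4-C8, and at the transition state, C4-C8 is further along than C4-N7. How high does the path reach? The calculation gives a barrier of 14.4 kcal/mol at B3LYP-D3(BJ)/ma-def2-SVP (with p functions on hydrogen) in a conductor-like polarizable continuum model of water, in electronic energy, above the minimum at the reactant end of the path; beside it stands a barrier of 19.9 kcal/mol at ωB97M-V/def2-TZVP//B3LYP-D3(BJ)/ma-def2-SVP (with p functions on hydrogen) in a conductor-like polarizable continuum model of water, in electronic energy, above the minimum at the reactant end of the path.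

Do the three bonds change together or one after the other? Along the path N7-Br3 changes before C4-N7, and along the path C4-N7 lags behind C4-C8. Bond by bond, N7-Br3 is half changed at 29% of the stretch of the path in which the bonds change, C4-C8 is half changed at 37% of that stretch and C4-N7 is half changed at 59% of that stretch. Along the path the bonds change in one stage.

Now the bond to look at is C4-N7, and there the point at 75% of the stretch of the path in which the bonds change has an electronic energy at B3LYP-D3(BJ)/ma-def2-SVP (with p functions on hydrogen) in a conductor-like polarizable continuum model of water of 13.8 kcal/mol below the minimum at the reactant end of the path, with 1.72 Å for C4-N7 (bond order 0.69), 2.13 Å for C4-C8 (0.10), 3.01 Å for N7-Br3 (0.01). The point at 75% of that stretch is not the path's end: its energy stands 29.3 kcal/mol above the minimum at the product end of the path. The calculation arrives at a -43.1 kcal/mol reaction energy at B3LYP-D3(BJ)/ma-def2-SVP (with p functions on hydrogen) in a conductor-like polarizable continuum model of water, in electronic energy, between the minima at the two ends of the path.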